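Question: how does the four-membered ring of `CCC[C@]1(c2ccccc2)CC(=O)O1` come apart, by loss of carbon dioxide or by loss of a ketene, and how high is the barrier on each path?

Answer: start with the labelled structure, `CCC[C@:1]1(c2ccccc2)[CH2:5][C:2](=O)[O:9]1`. C1 is a ring carbon that bears a phenyl group and a propyl group, and it is bonded to the ring oxygen O9 and to the methylene carbon C5. C2 is the carbonyl carbon, bonded to C5, to O9 and to a carbonyl oxygen outside the ring. Going round the ring, the atoms run C1, C5, C2, O9. The ring has two pairs of opposite bonds, and each path cuts one pair.

One path is the loss of carbon dioxide, `CCC[C@:1]1(c2ccccc2)[CH2:5][C:2](=O)[O:9]1>>CCC[C:1](c1ccccc1)=[CH2:5].O=[C:2]=[O:9]`. Here C1-O9 and C5-C2 break. Then C5-C1 rises to a double bond and O9-C2 rises to a double bond. The alkene keeps C1 and C5, and carbon dioxide takes C2 and O9.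

The other path is the loss of a ketene, `CCC[C@:1]1(c2ccccc2)[CH2:5][C:2](=O)[O:9]1>>CCC[C:1](c1ccccc1)=[O:9].O=[C:2]=[CH2:5]`. Here C5-C1 and O9-C2 break. Then C5-C2 rises to a double bond and C1-O9 rises to a double bond. The ketone keeps C1 and O9, and the ketene takes C2 and C5. The bonds that break on one path are the ones that gain order on the other.

The forecaster reasoned that the phenyl and propyl groups on C1 would make C1-O9 easy to lengthen. The forecaster reasoned that alkene and carbon dioxide would be very stable products, and that the barrier on that path should be low as a result. The forecaster argued, mistakenly, that C5-C1 would be a plain carbon-carbon single bond with nothing on C1 to assist its cleavage; in fact the bond is benzylic, and the phenyl group can stabilise a developing cation or radical at C1. The forecaster judged that ketone and ketene would be far less favourable fragments. The forecaster expected that the loss of carbon dioxide path would have the lower barrier, and it guessed a figure for the gap between the two.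

What follows is electronic energy at ωB97M-V/def2-TZVP on geometries from B3LYP-D3(BJ)/def2-SVP in the gas phase wherever nothing else is named, with each barrier counted from the reactant at its lowest located minimum. On the order of the two barriers, the blind forecast that the loss of carbon dioxide path would have the lower barrier holds: the barrier in electronic energy above the reactant at its lowest located minimum at ωB97M-V/def2-TZVP//B3LYP-D3(BJ)/def2-SVP in the gas phase on the loss of carbon dioxide path, 38.0 kcal/mol, is lower than that on the loss of a ketene path, 54.5 kcal/mol. As for the size of the separation, the blind forecast of 15.0 kcal/mol for the gap by which the loss of carbon dioxide path would lie below the other, both barriers taken in electronic energy above the reactant at its lowest located minimum at ωB97M-V/def2-TZVP//B3LYP-D3(BJ)/def2-SVP in the gas phase, came out 1.5 kcal/mol too small, which counts as a hit.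

Next come the two transition states, one path at a time. By bond order is meant the Wiberg bond order in the IAO basis, by charge the IAO charge, at B3LYP-D3(BJ)/def2-SVP. Start with the ring bonds that break when carbon dioxide leaves. The two breaking bonds have made 57% of their change in bond order on average at the transition state of the loss of carbon dioxide path. C1-O9 is further along than C5-C2 at the transition state of the loss of carbon dioxide path. Now the ring bonds that break when the ketene leaves. The two breaking bonds have made 55% of their change in bond order on average at the transition state of the loss of a ketene path. At the transition state of the loss of a ketene path, O9-C2 is less advanced than C5-C1. Set side by side, the mean share of their change in bond order that the two breaking bonds have made at the transition state of the loss of carbon dioxide path, 57%, and that at the transition state of the loss of a ketene path, 55%, are about the same. The synchronicity at the transition state of the loss of a ketene path, 0.73, is larger than that at the transition state of the loss of carbon dioxide path, 0.51. Placed on the reaction path, the transition state is central in both paths.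

Now the energies again. The loss of carbon dioxide path is favoured over the loss of a ketene path, of the paths computed: the barrier in electronic energy above the reactant at its lowest located minimum at ωB97M-V/def2-TZVP//B3LYP-D3(BJ)/def2-SVP in the gas phase of the loss of a ketene path lies 16.5 kcal/mol above that of the loss of carbon dioxide path. Read at the geometry's own level, the barrier in electronic energy above the reactant at its lowest located minimum at B3LYP-D3(BJ)/def2-SVP in the gas phase on the loss of a ketene path, 47.4 kcal/mol, is higher than that on the loss of carbon dioxide path, 31.4 kcal/mol. Next, the separated products: the reaction energy in electronic energy between the separate, relaxed molecules of the two sides at ωB97M-V/def2-TZVP//B3LYP-D3(BJ)/def2-SVP in the gas phase on the loss of a ketene path, 27.6 kcal/mol, is higher than that on the loss of carbon dioxide path, -6.4 kcal/mol.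

That leaves the ring atoms, taken one at a time. On the methylene carbon, the charge on C5 at the transition state of the loss of a ketene path, -0.45 e, is more negative than that at the transition state of the loss of carbon dioxide path, -0.36 e. On the carbon with the phenyl and propyl groups, the charge on C1 at the transition state of the loss of carbon dioxide path, 0.24 e, is more negative than that at the transition state of the loss of a ketene path, 0.34 e. On the ring oxygen, the charge on O9 at the transition state of the loss of carbon dioxide path, -0.55 e, is more negative than that at the transition state of the loss of a ketene path, -0.38 e. On the carbonyl carbon, the charge on C2 at the transition state of the loss of a ketene path, 0.45 e, is more negative than that at the transition state of the loss of carbon dioxide path, 0.55 e.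

Does the charge on C2 at the transition state go along with the barrier?

In this pair the lower barrier in electronic energy above the reactant at its lowest located minimum at ωB97M-V/def2-TZVP//B3LYP-D3(BJ)/def2-SVP in the gas phase goes with the more positive charge on C2 at the transition state.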